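In `[H]/N=[C:9](/C)[O:1][CH:6]=O>>[H]/N=[CH:9]/C.O=[C:6]=[O:1]` the bond C9-H6 has to be made, and the bonds C6-H6 and C9-O1 have to be broken. In this step a carbon-hydrogen bond forms, a carbon-hydrogen bond breaks, a carbon-oxygen bond breaks and a carbon-oxygen single bond becomes a double bond; the steps of its class, steps that start from one molecule, taken from two public data sets and computed anew, all share this pattern of bonds between the same elements. In the steps of one class the same bonds change and the same ones share an atom; the members have at most 9 non-hydrogen atoms.

What is the starting molecule? The reactant `[H]/N=[C:9](/C)[O:1][CH:6]=O` is an open chain with no ring in it. C9 bears a methyl group and a nitrogen joined to it by a double bond, and that nitrogen carries one hydrogen. O1 links C9 to C6. C6 is the carbon of a formyl group: it bears H6 and a second oxygen, joined to it by a double bond.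

Where does H6 belong at each end of the step? H6 is bound to C6 in the reactant and to C9 in the product. At the saddle point the reacting atoms C9, O1, C6 and H6 form a ring of four atoms.

Which partner keeps O1? C6 keeps it, and O1-C6 rises to a double bond.

What comes out? One molecule becomes two. The first, `[H]/N=[CH:9]/C`, is an imine in which C9 now bears the former H6 where O1 was. The second, `O=[C:6]=[O:1]`, is carbon dioxide, in which C6 bears two oxygens, each by a double bond.

One level throughout, B3LYP-D3(BJ)/def2-SVP, geometries and harmonic frequencies included; 298.15 K, an ideal gas at 1 atm; in this class one molecule passes through the saddle point; each barrier is taken from the minimum at the reactant end of the path. Zero-point energy, thermal enthalpy and entropy all change on the way up; the first two changes, and minus the temperature times the third, make the electronic barrier a free energy of activation. -4.0 kcal/mol: that is the correction of this step, whose barrier is 54.4 kcal/mol in electronic energy and 50.4 kcal/mol in free energy. The entropy term alone comes to -0.3 kcal/mol: a single molecule keeps its translation and nearly all its rotation on the way to the saddle point. Counted over 63 of the class's steps, the correction has a median of -4.1 kcal/mol; the middle four fifths reach from -5.7 kcal/mol to -2.8 kcal/mol; the step told here lies inside that range. On a further step of the class take 4.1 kcal/mol off the electronic barrier and keep a margin of 1.6 kcal/mol: that held in at least four of five counted steps. What the median correction gives here, 50.3 kcal/mol, misses the computed 50.4 kcal/mol by 0.1 kcal/mol: inside the margin.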